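The acetoxymethyl member: `CC(=O)OCc1cccc(-[n:2]2[n:8][c:1](C)[o:7][c:9]2=O)c1>>CC(=O)OCc1cccc([N-:2][N+:8]#[C:1]C)c1.O=[C:9]=[O:7]`. The acetoxy member: `CC(=O)Oc1cccc(-[n:2]2[n:8][c:1](C)[o:7][c:9]2=O)c1>>CC(=O)Oc1cccc([N-:2][N+:8]#[C:1]C)c1.O=[C:9]=[O:7]`. Taken from left to right as drawn, the one reaction is a loss of carbon dioxide from a 1,3,4-oxadiazol-2(3H)-one to a nitrile imine and so is the other.

Same in both members: the labelled atoms and what happens to their bonds. Left-hand side of each: one molecule, a benzene ring carrying a five-membered heterocycle and, on another ring carbon, the varied group. In the heterocycle, N2 is the atom bonded to the benzene ring. From N2 the ring runs to N8, then C1, which bears a methyl group, then O7, then C9, which bears the exocyclic carbonyl oxygen and is bonded to N2 as well. Right-hand side of each: two molecules. Carbon dioxide holds C9, O7 and the old carbonyl oxygen. The other product keeps the benzene ring and the chain N2, N8, C1 with its methyl group; N2 has a formal negative charge and N8 a formal positive charge.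

Two bonds break: C1-O7 and N2-C9. C9-O7 rises to a double bond. C1-N8, drawn as a double bond in the ring, is a triple bond on the right-hand side.

The one change between the members is the group on the benzene ring. The acetoxymethyl member has a methylene link between the ring carbon and the ester oxygen; the acetoxy member has that ester oxygen directly on the ring carbon. On both sides of each reaction the group stands meta to N2: one ring carbon lies between the carbon bonded to N2 and the carbon bearing the group. That places it on the benzene ring, off the labelled atoms and off their neighbours. On the right-hand side it belongs to the nitrile imine.

Reactants and products keep the structures optimised at B3LYP-D3(BJ)/def2-SVP, where their harmonic frequencies are computed as well; neither the level nor the medium changes: each number is a reaction energy at B3LYP-D3(BJ)/def2-SVP in the gas phase; a difference of 1.0 kcal/mol or less is too close to call; above that, the lower reaction energy is the more negative or less positive one; for both members the reaction energy is taken between the separate, relaxed molecules of the two sides, right-hand side less left-hand side; in the free energies the temperature is 298.15 K and each molecule is an ideal gas at 1 atm; both reactions split one molecule into two; the entropy gained with the new free motion enters only the free energy, with a minus sign. In electronic energy, 45.3 kcal/mol is computed as the reaction energy of the acetoxymethyl member, 43.5 kcal/mol as that of the acetoxy member: a difference of 1.8 kcal/mol, and the acetoxy member lies lower. In free energy the acetoxymethyl member shows a reaction energy of 28.2 kcal/mol, the acetoxy member one of 27.5 kcal/mol; the two differ by 0.7 kcal/mol: too close to call. The difference, the acetoxy member's reaction energy less the acetoxymethyl member's, is itself a reaction energy: that of a formal exchange, the acetoxy member's reaction run forwards and the acetoxymethyl member's run backwards. From electronic energy to free energy, -17.1 kcal/mol is the shift of the acetoxymethyl member's reaction energy and -16.0 kcal/mol that of the acetoxy member's; that takes the difference from -1.8 kcal/mol to -0.7 kcal/mol: a change of 1.1 kcal/mol. From 41 reactions of this class 86 pairs were formed and counted: a pair's difference changes by a median of 0.3 kcal/mol, against 16.4 kcal/mol for a reaction energy alone, both as sizes; in eight pairs out of ten the change is 0.7 kcal/mol or less; a lower member can be named in electronic energy in 49 pairs: in free energy the same member is lower in 44, the other in none, and the call is too close in 5; this pair is part of that count. In the case of one more pair from this class, estimate the difference in free energy by the one in electronic energy; eight times out of ten the two lie within 0.7 kcal/mol; of the 49 ranked pairs the ranking survives in 44; single reaction energies are shifted at least twice as much, 16.4 kcal/mol against 0.3 kcal/mol in the median; whether the harmonic treatment is right in itself, these counts do not say. Held against that rule, this pair's difference changes by 1.1 kcal/mol, outside the rule's 0.7 kcal/mol; in electronic energy the lower reaction energy belongs to the acetoxy member; in free energy the call is too close.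

How often such an estimate holds was counted on some computed cases of the class; for further cases it may hold less often.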